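In `CC(=O)[C:2]#[N+:3][O-:7].COC[C:9](C(F)F)=[O:6]>>COC[C@:9]1(C(F)F)[O:7][N:3]=[C:2](C(C)=O)[O:6]1`, C2-O6 and O7-C9 have to be made; what else changes in the bonds, and what is each molecule?

As drawn, from left to right, this step is a 1,3-dipolar cycloaddition of a nitrile oxide to a carbonyl group.

Let us take the molecules one at a time. On the left stands the nitrile oxide `CC(=O)[C:2]#[N+:3][O-:7]`: C2 carries an acetyl group and is joined by a triple bond to N3, and N3 is bonded to O7, with a formal positive charge on N3 and a formal negative charge on O7. Its partner `COC[C:9](=[O:6])C(F)F` is a ketone: C9 holds a double bond to O6, a difluoromethyl group and a methoxymethyl group. On the right stands a single molecule, `COC[C@:9]1(C(F)F)[O:7][N:3]=[C:2](C(C)=O)[O:6]1`. The new bond C2-O6 links the nitrile oxide carbon to the ketone oxygen, and the new bond O7-C9 links the nitrile oxide oxygen to the ketone carbon. These two bonds close a ring of five atoms: C9, O7, N3, C2 and O6. O6-C9 drops to a single bond. C2-N3, drawn triple on the left, is drawn double on the right. No formal charge stands on N3 or O7 in the product. C9 bears two ring oxygens besides its two groups, and the drawing gives it one defined configuration.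

Each reaction energy is taken between the separate, relaxed molecules of the two sides; the two levels differ in how the energy is computed, not in the structures: the geometries are those of B3LYP-D3(BJ)/def2-SVP; electronic energies in the gas phase are used throughout. From B3LYP-D3(BJ)/def2-SVP to ωB97M-V/def2-TZVP this step's reaction energy goes from -35.7 kcal/mol to -43.6 kcal/mol; the shift is -7.9 kcal/mol. In this class, with 73 steps counted, the shift has its median at -7.9 kcal/mol; -9.0 kcal/mol to -6.8 kcal/mol holds eight of ten; this step, one of those counted, lies inside that span. With a further step of this class in hand, the reaction energy at ωB97M-V/def2-TZVP is estimated as the one at B3LYP-D3(BJ)/def2-SVP less 7.9 kcal/mol; 1.1 kcal/mol is the margin, that span's farthest reach from its median; the margin tells how well the one level can stand in for the other in this class, not how accurate either is. On this step -35.7 kcal/mol less 7.9 kcal/mol gives -43.6 kcal/mol, which is the value computed at ωB97M-V/def2-TZVP to the tenth.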